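Start with the frontier orbitals, and for those you need the two molecules: partner A is `[CH2:8]=[CH:1]/[CH:4]=[CH:5]/SC`, which bears C1, C4, C5 and C8, and partner B is `[CH2:9]=[C:7](C)C(=O)C(F)(F)F`, which bears C7 and C9. Where do their orbitals lie? For partner A the calculation places the HOMO of partner A at -5.6 eV at B3LYP-D3(BJ)/def2-SVP and the LUMO of partner A at -0.9 eV at B3LYP-D3(BJ)/def2-SVP. Partner B has the HOMO of partner B at -7.8 eV at B3LYP-D3(BJ)/def2-SVP and the LUMO of partner B at -2.5 eV at B3LYP-D3(BJ)/def2-SVP. Which filled orbital is closer to which empty one? The gap from the HOMO of partner A to the LUMO of partner B at B3LYP-D3(BJ)/def2-SVP, 3.1 eV, is smaller than the gap from the HOMO of partner B to the LUMO of partner A at B3LYP-D3(BJ)/def2-SVP, 6.9 eV.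

Now draw the step with its labels, so that you can follow each atom: `CS/[CH:5]=[CH:4]/[CH:1]=[CH2:8].C[C:7](C(=O)C(F)(F)F)=[CH2:9]>>CS[C@H:5]1[CH:4]=[CH:1][CH2:8][C@@:7](C)(C(=O)C(F)(F)F)[CH2:9]1`. As drawn, from left to right, this step is a Diels-Alder reaction.

What has to change? Two bonds form, C8-C7 and C5-C9, and a six-membered ring closes. C7-C9 drops to a single bond, and so do C4-C5 and C8-C1, while C1-C4 rises to a double bond. Look at the groups too: C5 carries the methylthio group, and C7 carries a methyl group and the trifluoroacetyl group. That leaves you with open questions. Do the two new bonds grow at one pace? Where between reactant and product does the saddle point lie? Which partner gives electrons?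

For the answers you need two terms defined: The charges are IAO charges and the bond orders are of Wiberg's kind, in the IAO basis, at B3LYP-D3(BJ)/def2-SVP. The transition state is endo, with the trifluoroacetyl carbonyl group s-cis to the C7-C9 double bond and the reacting atoms in a ring of six atoms. Its optimised structure has C8-C7 at 2.42 Å and C5-C9 at 2.07 Å at the transition state. The bond orders there are C8-C7 with a bond order of 0.26 and C5-C9 with a bond order of 0.48. Put as progress, C8-C7 has made 27% of its change in bond order, and C5-C9 has made 48% of its change in bond order. On average the two forming bonds stand at 37% of their change in bond order, and the saddle point is early. As for the sequence, along the path C8-C7 lags behind C5-C9, and the path has a single stage. And the electrons? At this point partner A has given up 0.14 e of charge at the transition state, and partner B has taken up 0.14 e of charge at the transition state.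

How high is the climb, then? The setting, unless another is named: electronic energy, PBE0-D3(BJ)/def2-TZVP//B3LYP-D3(BJ)/def2-SVP, the gas phase, with a barrier measured from the separated molecules. The calculation gives an 11.8 kcal/mol barrier at PBE0-D3(BJ)/def2-TZVP//B3LYP-D3(BJ)/def2-SVP in the gas phase, in electronic energy, above the separated molecules. And where does the step end? It ends with a -43.6 kcal/mol reaction energy at PBE0-D3(BJ)/def2-TZVP//B3LYP-D3(BJ)/def2-SVP in the gas phase, in electronic energy, between the separate, relaxed molecules of the two sides.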